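Look at the bonds to be made in `Br[C:6]#[N+:7][O-:8].c1coc([C:3]2=[CH:5]CCCC2)n1>>Br[C:6]1=[N:7][O:8][C@:3]2(c3ncco3)CCCC[C@H:5]12`: C6-C5 forms and O8-C3 forms. C5-C3 drops to a single bond, and C6-N7 is drawn triple on the left and double on the right. The left side holds two molecules, the nitrile oxide `[O-:8][N+:7]#[C:6]Br` and the alkene `[CH:5]1=[C:3](c2ncco2)CCCC1`. The bromine stays on C6. C3 carries the oxazole ring and C5 carries a hydrogen, and both belong to the six-membered carbon ring. The oxygen O8 ends up on C3, the carbon C6 ends up on C5, and the new ring holds C6, N7, O8, C3 and C5, five atoms fused to the six-membered ring.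

The step drawn here, read from left to right, is a 1,3-dipolar cycloaddition of a nitrile oxide to an alkene.

What does it cost to reach the saddle point of this step, and how many different numbers can be quoted for that one structure? Which kind of energy is meant, which method, which surroundings?

To put a number on it, what follows is electronic energy at ωB97M-V/def2-TZVP on geometries from B3LYP-D3(BJ)/def2-SVP in the gas phase, with each barrier counted from the separated molecules, wherever nothing else is named. The calculation gives the step a 10.8 kcal/mol barrier in electronic energy above the separated molecules at ωB97M-V/def2-TZVP//B3LYP-D3(BJ)/def2-SVP in the gas phase. That is the bare electronic energy, and the other kinds of energy start from it.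

Zero-point energy is the vibrational energy that a molecule keeps even at absolute zero. With it included, the step has an 11.2 kcal/mol barrier in electronic energy with zero-point energy above the separated molecules at ωB97M-V/def2-TZVP//B3LYP-D3(BJ)/def2-SVP in the gas phase. Enthalpy comes next, and the step shows a 10.6 kcal/mol barrier in enthalpy above the separated molecules at ωB97M-V/def2-TZVP//B3LYP-D3(BJ)/def2-SVP in the gas phase. Free energy is the next kind, and here the step carries a 23.4 kcal/mol barrier in free energy (harmonic, 1 atm) above the separated molecules at ωB97M-V/def2-TZVP//B3LYP-D3(BJ)/def2-SVP in the gas phase. Treating the low modes differently gives a 23.7 kcal/mol barrier in free energy (low modes after Grimme, 1 atm) above the separated molecules at ωB97M-V/def2-TZVP//B3LYP-D3(BJ)/def2-SVP in the gas phase. Changing the standard state gives a 21.5 kcal/mol barrier in free energy (harmonic, 1 M) above the separated molecules at ωB97M-V/def2-TZVP//B3LYP-D3(BJ)/def2-SVP in the gas phase. With both choices made, the step has a 21.8 kcal/mol barrier in free energy (low modes after Grimme, 1 M) above the separated molecules at ωB97M-V/def2-TZVP//B3LYP-D3(BJ)/def2-SVP in the gas phase.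

Now keep the geometries and change the method. Keeping the structures of the saddle point and of the minima on both sides as B3LYP-D3(BJ)/def2-SVP gave them, the barrier in electronic energy above the separated molecules in the gas phase is 5.2 kcal/mol at B3LYP-D3(BJ)/def2-SVP, 8.5 kcal/mol at PBE0-D3(BJ)/def2-TZVP, 10.3 kcal/mol at ωB97X-D/def2-SVP and 10.8 kcal/mol at ωB97M-V/def2-TZVP. Taking the shifts one at a time, from B3LYP-D3(BJ)/def2-SVP to PBE0-D3(BJ)/def2-TZVP//B3LYP-D3(BJ)/def2-SVP the barrier, counted from the separated molecules, rises by 3.3 kcal/mol; both barriers are in electronic energy in the gas phase. Likewise, from B3LYP-D3(BJ)/def2-SVP to ωB97X-D/def2-SVP//B3LYP-D3(BJ)/def2-SVP the barrier, counted from the separated molecules, rises by 5.1 kcal/mol; both barriers are in electronic energy in the gas phase.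

Surroundings come last, as a continuum around the molecules. Going from the gas phase to a conductor-like polarizable continuum model of acetonitrile at B3LYP-D3(BJ)/def2-SVP, in electronic energy, raises the barrier, counted from the separated molecules, by 1.6 kcal/mol. For a second solvent, going from the gas phase to a conductor-like polarizable continuum model of toluene at B3LYP-D3(BJ)/def2-SVP, in electronic energy, moves the barrier, counted from the separated molecules, by 0.9 kcal/mol: the two values count as about the same. Finally, going from the gas phase to the SMD (solvation model based on density) continuum model of toluene at B3LYP-D3(BJ)/def2-SVP, in electronic energy, raises the barrier, counted from the separated molecules, by 1.3 kcal/mol.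

The step leads to the bicyclic product `BrC1=NO[C@]2(c3ncco3)CCCC[C@H]12`. The path ends with a reaction energy that comes to -37.8 kcal/mol in electronic energy between the minima at the two ends of the path at B3LYP-D3(BJ)/def2-SVP in the gas phase. The step shows a reaction energy that comes to -49.1 kcal/mol in electronic energy between the minima at the two ends of the path at ωB97M-V/def2-TZVP//B3LYP-D3(BJ)/def2-SVP in the gas phase.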